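Bonds to make and break in `NC(N)(C[CH2:3][CH2:7][OH:2])[C:8](O)=[O:1]>>NC1(N)C[CH2:3][C:8]1(O)[OH:1].[O:2]=[CH2:7]`: I read them off the labels. C3-C8 forms. O1-H2 forms. C7-C3 breaks. O2-H2 breaks. C7-O2 rises to a double bond. C8-O1 drops to a single bond.

Now the structures, one side at a time. On the left stands `NC(N)(C[CH2:3][CH2:7][OH:2])[C:8](=[O:1])O`. Its central carbon carries two amino groups and the acid carbon C8. The same central carbon also carries a chain: an unlabelled methylene, then C3, C7, O2 and H2. On the right stands `NC1(N)C[CH2:3][C:8]1(O)[OH:1]`, a ring of four carbons closed through C3 and C8. C8 then carries two hydroxyl groups, and the former H2 sits on O1. The other product is `[CH2:7]=[O:2]`, made of C7, O2 and their hydrogens. All of this happens in the same step. At the saddle point the reacting atoms form a ring of six atoms: C3, C8, O1, H2, O2 and C7.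

I fix the level now. The saddle point and the minima on both sides were optimised at B3LYP-D3(BJ)/def2-SVP in the gas phase. Every other level here is a single point on those structures.

Two questions stay open. How high is the barrier at the level of the geometry? How far from that number does each other level sit? I take them in turn. Unless something else is named, an energy here is an electronic energy at B3LYP-D3(BJ)/def2-SVP in the gas phase, and a barrier is counted from the minimum at the reactant end of the path.

At the level of the geometry, the calculation gives a barrier in electronic energy above the minimum at the reactant end of the path at B3LYP-D3(BJ)/def2-SVP in the gas phase that comes to 80.7 kcal/mol. For the whole step I note a reaction energy in electronic energy between the minima at the two ends of the path at B3LYP-D3(BJ)/def2-SVP in the gas phase that comes to 40.7 kcal/mol.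

Next level: B3LYP/def2-SVP. Here I get a barrier in electronic energy above the minimum at the reactant end of the path at B3LYP/def2-SVP//B3LYP-D3(BJ)/def2-SVP in the gas phase that comes to 81.2 kcal/mol. The whole step comes with a reaction energy in electronic energy between the minima at the two ends of the path at B3LYP/def2-SVP//B3LYP-D3(BJ)/def2-SVP in the gas phase that comes to 38.2 kcal/mol. In electronic energy in the gas phase, the change from B3LYP-D3(BJ)/def2-SVP to B3LYP/def2-SVP//B3LYP-D3(BJ)/def2-SVP moves the barrier, counted from the minimum at the reactant end of the path, by 0.5 kcal/mol, which counts as about the same.

Then M06-2X/def2-TZVP, which has another functional and another basis set. Here I get a barrier in electronic energy above the minimum at the reactant end of the path at M06-2X/def2-TZVP//B3LYP-D3(BJ)/def2-SVP in the gas phase that comes to 82.5 kcal/mol. The whole step comes with a reaction energy in electronic energy between the minima at the two ends of the path at M06-2X/def2-TZVP//B3LYP-D3(BJ)/def2-SVP in the gas phase that comes to 37.6 kcal/mol. In electronic energy in the gas phase, the change from B3LYP-D3(BJ)/def2-SVP to M06-2X/def2-TZVP//B3LYP-D3(BJ)/def2-SVP raises the barrier, counted from the minimum at the reactant end of the path, by 1.8 kcal/mol.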